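A: Start from the drawing, `C/[N:4]=[C:6](\C)[N:8](C)[NH:2][NH2:5]`. N4 is an imine nitrogen that carries a methyl group and is doubly bonded to C6. C6 bears a methyl group too and is singly bonded to N8. N8 has its own methyl group and is joined to N2, and N2 is joined to the terminal N5, which carries H5.

B: And the products?

A: `C[NH:4]/[C:6](C)=[N:8]\C` and `[H]/[N:5]=[N:2]/[H]`. H5 ends on N4, so N4-H5 forms and N5-H5 breaks. N8-N2 breaks as well. In the drawings C6-N4 drops to a single bond, N8-C6 rises to a double bond, and N2-N5 rises to a double bond.

B: Six atoms in a chain, then: N4, C6, N8, N2, N5 and H5. What would one make of that without a computer?

A: A forecaster who saw only the structures reasoned that the two ends of the chain could meet in a six-membered cyclic arrangement. It expected the electrons to reorganise in one cyclic motion, and it expected no intermediate. The path should therefore run in one stage.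

B: And the sequence inside that motion?

A: The forecaster thought that the hydrogen transfer would come first. It reasoned that stretching N5-H5 toward N4 would polarise the chain and set off the cleavage of N8-N2, so that N5-H5 would change before N4-H5. The forecaster judged that bonds of like strength would be exchanged, so the transition state should be central. For the height, it expected the usual range for fragmentations with a weak nitrogen-nitrogen bond and a good proton acceptor.

B: Then walk along the path. What are the conventions?

A: Two of them. In what comes now, energies are given in electronic energy at B3LYP-D3(BJ)/def2-SVP in the gas phase, unless something else is named, and a barrier is counted from the minimum at the reactant end of the path. Also, the charges are IAO charges and the bond orders are of Wiberg's kind, in the IAO basis.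

B: Look at the summit. Where do H5 and the two nitrogen atoms N8 and N2 stand there?

A: In the calculation, at 65% of the stretch of the path in which the bonds change the electronic energy at B3LYP-D3(BJ)/def2-SVP in the gas phase is 32.7 kcal/mol above the minimum at the reactant end of the path, with N4-H5 at 1.63 Å (bond order 0.19), N5-H5 at 1.10 Å (0.70), N8-N2 at 2.29 Å (0.31).

B: So that point is the saddle. How high is the climb?

A: The path itself has a barrier of 32.7 kcal/mol in electronic energy above the minimum at the reactant end of the path at B3LYP-D3(BJ)/def2-SVP in the gas phase. A single-point energy on the same geometries yields a barrier of 40.4 kcal/mol in electronic energy above the minimum at the reactant end of the path at ωB97M-V/def2-TZVP//B3LYP-D3(BJ)/def2-SVP in the gas phase.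

B: And against the blind number?

A: On the height, the blind forecast of 32.0 kcal/mol for the barrier in electronic energy above the minimum at the reactant end of the path at B3LYP-D3(BJ)/def2-SVP in the gas phase was 0.7 kcal/mol too low, which counts as a hit.

B: What of the place of the saddle among the bond changes?

A: The blind forecast that the transition state would be central does not hold: judged by how far the bond changes have come, the transition state is early.

B: Which of the bonds moves when?

A: For the nitrogen-nitrogen cleavage against the new bond to hydrogen, along the path N8-N2 changes before N4-H5. The same question for the old bond to hydrogen: along the path N5-H5 lags behind N8-N2. So the forecaster's guess that the hydrogen transfer would come first does not hold.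

B: And the two bonds to H5 against each other?

A: As to that pair, the blind forecast that N5-H5 would change before N4-H5 along the path stays open: the calculation does not settle it.

B: Now go to the product end. Look at H5 once more, and at the gap between N8 and N2.

A: There, at 99% of the stretch of the path in which the bonds change the electronic energy at B3LYP-D3(BJ)/def2-SVP in the gas phase is 11.0 kcal/mol above the minimum at the reactant end of the path, with N4-H5 at 1.03 Å (bond order 0.83), N5-H5 at 1.93 Å (0.07), N8-N2 at 2.53 Å (0.05).

B: Is there any second episode between the summit and that end?

A: Regarding the shape of the path, the blind forecast that the path would run in one stage holds: the path has a single stage.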